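Which groups sit on the reacting atoms of `[CH:4]#[N+:8][CH2-:2].C[Si](C)(C)O[CH:1]=[CH2:5]>>C[Si](C)(C)O[C@H:1]1[CH2:2][N:8]=[CH:4][CH2:5]1`?

The step drawn here, read from left to right, is a 1,3-dipolar cycloaddition of a nitrile ylide to an alkene.

What does the ylide carry at its ends? Its chain runs from C4 through N8 to C2. C4 bears one hydrogen and a triple bond to N8, the atom with the formal positive charge. C2 is a methylene end with the formal negative charge. Neither end has any other substituent.

What does the alkene carry? Its double bond joins C1 and C5. C1 bears one hydrogen and the oxygen of a trimethylsilyloxy group, and C5 is a plain methylene end.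

Which bonds change? Two bonds form. C4-C5 joins the hydrogen-bearing end of the ylide to the methylene end of the alkene, and C2-C1 joins the methylene end of the ylide to the oxygen-bearing carbon. C5-C1 drops to a single bond.

What is new in the product? A five-membered ring closes, with a carbon-nitrogen double bond and no formal charges. C1, now a stereocentre, bears the trimethylsilyloxy group.

Barriers from the separated molecules, in electronic energy, in the gas phase, on geometries optimised at B3LYP-D3(BJ)/def2-SVP. -7.2 kcal/mol: by so much this step's barrier moves from B3LYP/def2-SVP, 14.9 kcal/mol, to B3LYP-D3(BJ)/def2-SVP, 7.7 kcal/mol. The moves of 250 steps computed alike in its class have the median -7.2 kcal/mol; eight of ten of those steps lie between -8.7 kcal/mol and -6.1 kcal/mol: this step lies inside that span. A next step of this class computed alike: its barrier at B3LYP/def2-SVP plus the class's median, give or take 1.5 kcal/mol, is what to expect at B3LYP-D3(BJ)/def2-SVP: it held in eight of ten or more of these steps. Two distances for this step: 7.2 kcal/mol between its barriers at B3LYP/def2-SVP and at B3LYP-D3(BJ)/def2-SVP as they stand, 0.0 kcal/mol once the median is added (7.7 kcal/mol): the latter is within the allowance. This step belongs to the 250 steps counted.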